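Two bonds have to be made in `c1ccc([C:3]2=[CH:9]CC[CH:2]=[CH:1]2)cc1.N#C[C:7]#[CH:6]>>N#C[C:7]1=[CH:6][C@@H:2]2CC[C@H:9]1[C:3](c1ccccc1)=[CH:1]2`: C2-C6 and C9-C7. No bond breaks outright. C9 and C2 are the two ends of the diene in the six-membered ring of `[CH:2]1=[CH:1][C:3](c2ccccc2)=[CH:9]CC1`, with the phenyl group on C3. C6 and C7 are the two carbons of the triple bond in `[CH:6]#[C:7]C#N`, with the cyano group on C7. The double bonds of the ring then have to move: C3-C9 drops to a single bond, C2-C1 drops to a single bond, and C1-C3 rises to a double bond. C6-C7, drawn triple on the left, is drawn double on the right. In `N#C[C:7]1=[CH:6][C@H:2]2[CH:1]=[C:3](c3ccccc3)[C@@H:9]1CC2`, C2 and C9 are linked three ways: through the two methylene carbons, through C1 and C3, and through C6 and C7.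

The step drawn here, read from left to right, is a Diels-Alder reaction with an alkyne as the dienophile.

The saddle point and the minima on both sides were optimised at B3LYP-D3(BJ)/def2-SVP, and at that saddle point the reacting atoms form a ring of six atoms. Every other level here is a single point on those geometries. Anyone planning this reaction has plain questions. How high is the barrier? What does each of the other levels give on the same structures? How far does each stand from the geometry's own level?

To keep the numbers straight, what follows is electronic energy at B3LYP-D3(BJ)/def2-SVP in the gas phase wherever nothing else is named, with each barrier counted from the separated molecules. The calculation gives the diene and the alkyne an 11.4 kcal/mol barrier in electronic energy above the separated molecules at B3LYP-D3(BJ)/def2-SVP in the gas phase. Now the single points, one name at a time. The first comes to a 21.2 kcal/mol barrier in electronic energy above the separated molecules at B3LYP/def2-SVP//B3LYP-D3(BJ)/def2-SVP in the gas phase. With the basis set changed, the calculation arrives at a 10.1 kcal/mol barrier in electronic energy above the separated molecules at B3LYP-D3(BJ)/6-31G(d)//B3LYP-D3(BJ)/def2-SVP in the gas phase. The next single point brings a 9.8 kcal/mol barrier in electronic energy above the separated molecules at PBE0-D3(BJ)/def2-SVP//B3LYP-D3(BJ)/def2-SVP in the gas phase. The last one, with both names changed, gives a 17.8 kcal/mol barrier in electronic energy above the separated molecules at M06-2X/def2-TZVP//B3LYP-D3(BJ)/def2-SVP in the gas phase.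

What about the whole step, from the two reactants to the bridged product? On the optimised minima, the computed figure is a -56.5 kcal/mol reaction energy in electronic energy between the separate, relaxed molecules of the two sides at B3LYP-D3(BJ)/def2-SVP in the gas phase. The single points, in the same sequence, start with a -48.1 kcal/mol reaction energy in electronic energy between the separate, relaxed molecules of the two sides at B3LYP/def2-SVP//B3LYP-D3(BJ)/def2-SVP in the gas phase. Next stands a -57.4 kcal/mol reaction energy in electronic energy between the separate, relaxed molecules of the two sides at B3LYP-D3(BJ)/6-31G(d)//B3LYP-D3(BJ)/def2-SVP in the gas phase. Then comes a -67.2 kcal/mol reaction energy in electronic energy between the separate, relaxed molecules of the two sides at PBE0-D3(BJ)/def2-SVP//B3LYP-D3(BJ)/def2-SVP in the gas phase. The last is a -53.5 kcal/mol reaction energy in electronic energy between the separate, relaxed molecules of the two sides at M06-2X/def2-TZVP//B3LYP-D3(BJ)/def2-SVP in the gas phase.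

Back to the barrier: how far does each level stand from the geometry's own? At B3LYP-D3(BJ)/def2-SVP, in electronic energy, the D3(BJ) dispersion term lowers the barrier, counted from the separated molecules, by 9.8 kcal/mol. For the change of basis set, from B3LYP-D3(BJ)/def2-SVP to B3LYP-D3(BJ)/6-31G(d)//B3LYP-D3(BJ)/def2-SVP the barrier, counted from the separated molecules, falls by 1.3 kcal/mol; both barriers are in electronic energy in the gas phase. For the next single point, from B3LYP-D3(BJ)/def2-SVP to PBE0-D3(BJ)/def2-SVP//B3LYP-D3(BJ)/def2-SVP the barrier, counted from the separated molecules, falls by 1.6 kcal/mol; both barriers are in electronic energy in the gas phase. And for the last one, from B3LYP-D3(BJ)/def2-SVP to M06-2X/def2-TZVP//B3LYP-D3(BJ)/def2-SVP the barrier, counted from the separated molecules, rises by 6.4 kcal/mol; both barriers are in electronic energy in the gas phase.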